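`Fc1ccc([C:4]#[N+:7][O-:6])cc1.C[C:8]#[CH:3]>>C[c:8]1[c:4](-c2ccc(F)cc2)[n:7][o:6][cH:3]1`

`Fc1ccc([C:4]#[N+:7][O-:6])cc1.FC(F)(F)[C:8]#[CH:3]>>Fc1ccc(-[c:4]2[n:7][o:6][cH:3][c:8]2C(F)(F)F)cc1`

Read from left to right, both reactions drawn here are of one class: each is a 1,3-dipolar cycloaddition of a nitrile oxide to an alkyne.

Single change between the two: the group on C8 of the alkyne, a methyl group in the methyl member and a trifluoromethyl group in the trifluoromethyl member. The rest of the drawings is identical. The nitrile oxide is the same molecule in both: C4 carries a para-fluorophenyl ring and is triple-bonded to N7, N7 has the formal positive charge and is bonded to O6, and O6 has the formal negative charge. The alkyne is terminal in both: C8 is triple-bonded to C3, and C3 bears the hydrogen.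

Bonds, same for both members: two new bonds form, C4-C8 and O6-C3. No bond is drawn as breaking. C4-N7 is a triple bond in the reactant and a double bond in a Kekulé drawing of the product, and C8-C3 likewise. The changed group sits directly on a reacting atom: C8 is one end of the new bond C4-C8. C3, the other alkyne carbon, is one end of the new bond O6-C3 and keeps its hydrogen.

The products are isoxazoles: a five-membered ring of O6, N7, C4, C8 and C3, with the para-fluorophenyl ring on C4 and hydrogen on C3. C8 carries the methyl group in the methyl member's product and the trifluoromethyl group in the trifluoromethyl member's product.

The geometries come from B3LYP-D3(BJ)/def2-SVP for both levels; all barriers here are electronic energies in the gas phase; either member's barrier starts from the separated molecules; gaps of 1.0 kcal/mol or less are left uncalled.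

At M06-2X/def2-TZVP the barrier is 20.2 kcal/mol for the methyl member and 14.0 kcal/mol for the trifluoromethyl member; the gap is 6.2 kcal/mol, and the lower barrier is the trifluoromethyl member's.

The methyl member's barrier stands at 16.6 kcal/mol and the trifluoromethyl member's at 10.5 kcal/mol at ωB97M-V/def2-TZVP: the trifluoromethyl member has the lower barrier, by 6.1 kcal/mol.

The barriers move by -3.6 kcal/mol for the methyl member and by -3.5 kcal/mol for the trifluoromethyl member between M06-2X/def2-TZVP and ωB97M-V/def2-TZVP; the gap, the trifluoromethyl member's barrier less the methyl member's, goes from -6.2 kcal/mol to -6.1 kcal/mol: a move of 0.1 kcal/mol.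

Over 182 counted pairs, made of 139 reactions of this class, the same change of level moves a barrier by 3.1 kcal/mol in the median and a pair's gap by 0.2 kcal/mol, sizes without sign; eight of ten gaps move by 0.5 kcal/mol or less; where the gap is called at M06-2X/def2-TZVP, in 95 pairs, the order holds at ωB97M-V/def2-TZVP in 88, turns in none and is too close to call in 7; this pair is one of those counted.

If a further pair of this class is in question, what the gap is at M06-2X/def2-TZVP serves as the estimate at ωB97M-V/def2-TZVP, and eight of ten stay within 0.5 kcal/mol of that; the barriers themselves move at least twice as far: 3.1 kcal/mol in the median against 0.2 kcal/mol; the 0.5 kcal/mol comes from the spread of the gaps' moves and says nothing of the error of either level.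

This pair's own move of the gap, 0.1 kcal/mol, lies within the 0.5 kcal/mol that covers eight cases of ten; and the order stands: the lower barrier is the trifluoromethyl member's at M06-2X/def2-TZVP and at ωB97M-V/def2-TZVP.

How often such an estimate holds was counted on some computed cases of the class; for further cases it may hold less often.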